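`C[N+:2](C)(C)[N-:6][C:7](=[O:8])[CH2:3]c1cccnc1`

Three methyl groups sit on the positively charged N2, the negatively charged N6 next to it carries the acyl group, and the acyl carbon C7 holds the double-bonded O8 and the methylene carbon C3, which bears a pyridine ring: `C[N+:2](C)(C)[N-:6][C:7](=[O:8])[CH2:3]c1cccnc1>>C[N:2](C)C.c1cncc([CH2:3][N:6]=[C:7]=[O:8])c1`. As drawn, from left to right, this step is a Curtius-type rearrangement of an N-acyl aminimide, the carbon group passing from the acyl carbon to nitrogen as the tertiary amine leaves. The left side is one molecule, neutral overall, with its two opposite charges on neighbouring nitrogens. Its ring has six ring atoms, one of them nitrogen, and a single ring carbon lies between that nitrogen and the ring carbon bearing the methylene group. Of the reacting atoms, C3 alone carries hydrogens, two of them; N6 and C7 carry none. The right side is two neutral molecules. One is trimethylamine, which is N2 with its three methyl groups and now without a formal charge. The other is an isocyanate, with the atoms linked in the order C3, N6, C7, O8 and the pyridine ring on C3. One bond is new, C3-N6. Two bonds are gone, C3-C7 and N6-N2. C7-N6 rises to a double bond, and on the right C7 has two neighbours, N6 and O8.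

The geometries come from B3LYP-D3(BJ)/def2-SVP and stay the same at both levels; all energies are electronic energies in the gas phase; by reaction energy is meant the difference between the separate, relaxed molecules of the two sides. This step's reaction energy is -21.5 kcal/mol at B3LYP/def2-SVP and -14.1 kcal/mol at B3LYP-D3(BJ)/def2-SVP: a shift of +7.4 kcal/mol. Over 33 counted steps of this class, the shift has its median at +7.6 kcal/mol; +7.3 kcal/mol to +8.0 kcal/mol holds eight of ten; this step is among those counted and lies inside that span. As to a further step of the class, add 7.6 kcal/mol to its reaction energy at B3LYP/def2-SVP to estimate the one at B3LYP-D3(BJ)/def2-SVP, usually to within 0.4 kcal/mol (how far that span reaches from its median); the margin is on the shift between the two levels alone, not on how accurate either level is. For this step the rule yields -21.5 kcal/mol plus 7.6 kcal/mol, that is -13.9 kcal/mol; at B3LYP-D3(BJ)/def2-SVP the calculation gives -14.1 kcal/mol, 0.2 kcal/mol away, inside the margin; the rule aside, 7.4 kcal/mol separates the value at B3LYP/def2-SVP from the value at B3LYP-D3(BJ)/def2-SVP.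

How often such an estimate holds was counted on some computed cases of the class; for further cases it may hold less often.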